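I start from the ring where the bonds change, and I read it off the step as drawn: `CS/[CH:9]=[CH:6]/[CH:1]=[CH2:2].c1cc(C[CH:8]=[O:4])co1>>CS[C@H:9]1[CH:6]=[CH:1][CH2:2][O:4][C@H:8]1Cc1ccoc1`. At the saddle point the reacting atoms form a ring of six: C9, C6, C1, C2, O4 and C8. Its shape there is endo. As drawn, from left to right, this step is a hetero-Diels-Alder reaction of a diene with a heterodienophile. I walk round the atoms. C9 carries the sulfur with its methyl group. C8 carries a methylene group joined to a furan ring. C9-C8 forms. C2-O4 forms. C8-O4 drops to a single bond. C9-C6 drops to a single bond. C1-C2 drops to a single bond. C6-C1 rises to a double bond. The bonds are done. Now the energies.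

How high is the saddle point above the two molecules? How far does that number differ from one level to the next? And what does the whole step give? I fix the geometries. The saddle point and the minima on both sides were optimised at B3LYP-D3(BJ)/def2-SVP. Every other level is a single point on those geometries. What follows is electronic energy at B3LYP-D3(BJ)/def2-SVP in the gas phase, with each barrier counted from the separated molecules, wherever nothing else is named. At the geometry's own level, the calculation finds a barrier of 19.0 kcal/mol in electronic energy above the separated molecules at B3LYP-D3(BJ)/def2-SVP in the gas phase. For the whole step I take a -28.1 kcal/mol reaction energy in electronic energy between the separate, relaxed molecules of the two sides at B3LYP-D3(BJ)/def2-SVP in the gas phase.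

Next level: PBE0-D3(BJ)/def2-TZVP. On those geometries I get a barrier of 21.4 kcal/mol in electronic energy above the separated molecules at PBE0-D3(BJ)/def2-TZVP//B3LYP-D3(BJ)/def2-SVP in the gas phase. The whole step comes out as a -29.4 kcal/mol reaction energy in electronic energy between the separate, relaxed molecules of the two sides at PBE0-D3(BJ)/def2-TZVP//B3LYP-D3(BJ)/def2-SVP in the gas phase. What is the shift against the geometry's own level? Set against B3LYP-D3(BJ)/def2-SVP, PBE0-D3(BJ)/def2-TZVP//B3LYP-D3(BJ)/def2-SVP raises the barrier, counted from the separated molecules, by 2.4 kcal/mol; both barriers are in electronic energy in the gas phase.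

One level remains: ωB97X-D/6-311+G(d,p). On the same geometries I get a barrier of 24.9 kcal/mol in electronic energy above the separated molecules at ωB97X-D/6-311+G(d,p)//B3LYP-D3(BJ)/def2-SVP in the gas phase. For the whole step I note a -28.3 kcal/mol reaction energy in electronic energy between the separate, relaxed molecules of the two sides at ωB97X-D/6-311+G(d,p)//B3LYP-D3(BJ)/def2-SVP in the gas phase. I ask for the shift once again. Set against B3LYP-D3(BJ)/def2-SVP, ωB97X-D/6-311+G(d,p)//B3LYP-D3(BJ)/def2-SVP raises the barrier, counted from the separated molecules, by 5.9 kcal/mol; both barriers are in electronic energy in the gas phase.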